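We begin at the reactant end of the path, before any bond has started to change. The molecule there is a pyridine with two groups, one on each of the carbons that flank the ring nitrogen: an azide group on one side and a chlorophenyl group on the other. With labels on the reacting atoms, the reaction as drawn is `Clc1ccccc1-c1ccc[c:9]([N:4]=[N+:8]=[N-:3])[n:7]1>>Clc1ccccc1-c1ccc[c:9]2[n:4][n:8][n:3][n:7]12`.

The step drawn here, read from left to right, is an azide-tetrazole ring closure.

Which atoms take part? C9 is the pyridine carbon that bears the azide group, and N7 is the pyridine nitrogen bonded to it. The azide chain runs from C9 through N4 and N8 to N3. As drawn, N4 is joined to N8 by a double bond and N8 to N3 by another. N8 carries a formal positive charge and N3 a formal negative charge. At this end of the path, N3 is bonded to N8 alone, and N7 has two neighbours, both in the pyridine ring.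

Which bonds change? One bond forms and none breaks. The new bond is N7-N3, which joins the free end of the azide chain to the pyridine nitrogen. C9-N4, drawn as a single bond in the reactant, gains double-bond character, and N4-N8 loses double-bond character. N8-N3 stays in the molecule as a link between two neighbouring nitrogens of the new ring.

What does the product look like? Its new ring has five members, four nitrogens and one carbon. This ring is fused to the six-membered pyridine ring, and the two rings share one carbon-nitrogen bond. As drawn, the product carries no formal charges, and every atom of the reactant is still present.

What sits at the reacting atoms? C9 has N7 on one side and, on the other, a ring carbon that carries hydrogen. N7 has C9 on one side and, on the other, the ring carbon that bears the chlorophenyl group. That group therefore stands one atom away from N7, the nitrogen that receives the new bond. Its chlorine sits on the phenyl carbon next to the bond that links the two rings. The three remaining pyridine carbons carry hydrogen.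

At B3LYP-D3(BJ)/def2-SVP in the gas phase: electronic energies, counted from the minimum at the reactant end of the path; a bond's progress is the share made of its change in Wiberg bond order between the path's two ends. The step has a barrier of 20.5 kcal/mol and a reaction energy of +2.4 kcal/mol. The saddle point in numbers: N7-N3 1.97 Å (bond order 0.46).

At the saddle point the forming bond has come 38% of its way; its class, 382 steps computed alike, has a median of 36%, with eight of ten from 23% to 39%: this step lies at the upper edge of that span, within a point of its end. Halved at the median of their reaction energies, +0.9 kcal/mol, these steps show a median of 25% at the saddle points of the half with the lower reaction energies and of 38% in the other half: in this class the bonds have come less far at the saddle points of the steps with the lower reaction energies; this step is of the half with the higher reaction energies. Three classes, computed alike and ordered by their median reaction energies, each with that median and, behind it, the median of how far the bonds have come at its saddle points: 67 steps of the kind a diimide reduction of an alkyne: -89.5 kcal/mol, 15%; 90 steps of the kind a [3,3]-sigmatropic rearrangement of an allylic imidate to an amide (the Overman type): -19.1 kcal/mol, 45%; this step's own class, 382 steps: +0.9 kcal/mol, 36%. In this step's class the bonds have come within 13 points of the class's median in eight of ten or more of the steps: so much to allow for on a next step of the class; less far the lower that next step's reaction energy. On the same geometries the more reliable ωB97M-V/def2-TZVP gives this step a reaction energy of -3.2 kcal/mol. In electronic energy the step is therefore downhill, not uphill. At ωB97M-V/def2-TZVP the median reaction energy for this step's class would be about -5 kcal/mol in place of +0.9 kcal/mol, so over half of the steps counted for it are downhill, not uphill.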